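I start from the frontier orbitals, so I set out the two molecules first. Partner A is `[CH2-:4][N+:5]#[C:7]c1cccc(OC)c1`, which bears C4, N5 and C7, and partner B is `[CH2:6]=[N:3]C`, which bears N3 and C6. The whole step as drawn is `COc1cccc([C:7]#[N+:5][CH2-:4])c1.C[N:3]=[CH2:6]>>COc1cccc([C:7]2=[N:5][CH2:4][N:3](C)[CH2:6]2)c1`. As drawn, from left to right, this step is a 1,3-dipolar cycloaddition of a nitrile ylide to an imine.

Now the orbitals. Partner A has the HOMO of partner A at -5.4 eV at B3LYP-D3(BJ)/def2-SVP and the LUMO of partner A at -1.5 eV at B3LYP-D3(BJ)/def2-SVP. Partner B has the HOMO of partner B at -6.9 eV at B3LYP-D3(BJ)/def2-SVP and the LUMO of partner B at -0.3 eV at B3LYP-D3(BJ)/def2-SVP. Which pairing of filled and empty orbital stands closer? The gap from the HOMO of partner A to the LUMO of partner B at B3LYP-D3(BJ)/def2-SVP, 5.1 eV, is smaller than the gap from the HOMO of partner B to the LUMO of partner A at B3LYP-D3(BJ)/def2-SVP, 5.4 eV.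

Next I read the drawing. Two bonds form: C7-C6 and C4-N3. C6-N3 drops to a single bond, and C7-N5 drops from a triple to a double bond. The product holds a five-membered ring. C7 carries the aromatic ring with its methoxy group. N3 carries a methyl group. C4 and C6 are methylene ends. Two questions are open. Do the new bonds form in the same stretch of the path, or one and then the other? And how far have they come at the saddle point?

I take the geometry now. The optimised saddle point has C7-C6 at 2.31 Å and C4-N3 at 2.40 Å at the transition state. The product end has a C7-C6 distance of 1.52 Å at the product end of the path and a C4-N3 distance of 1.46 Å. By bond order is meant the Wiberg bond order in the IAO basis, by charge the IAO charge, at B3LYP-D3(BJ)/def2-SVP. C7-C6 stands at 29% of its change in bond order at the transition state, and C4-N3 stands at 22% of its change in bond order. On average, then, where does that put the saddle point? The two forming bonds have made 26% of their change in bond order on average, and the saddle point is early. What about two of the bonds that lose computed order, C6-N3 and C4-N5, though the latter is drawn single on both sides? The same structure carries a C6-N3 bond order of 1.69 at the transition state and a C4-N5 bond order of 1.52.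

On timing I have a clear reply. Along the path C7-C6 and C4-N3 change together, and along the path the bonds change in one stage.

Which partner gives electrons? I compare atoms at both ends of the approach. For partner A I have -0.28 e on C4 at the reactant end of the path beside -0.17 e on C4 at the transition state. For partner B I have -0.25 e on N3 at the reactant end of the path beside -0.31 e on N3 at the transition state.

Time for energies. Unless the sentence names something else, read every energy as electronic energy at ωB97M-V/def2-TZVP on geometries from B3LYP-D3(BJ)/def2-SVP in the gas phase and every barrier as measured from the separated molecules. How high is the climb? The calculation gives a barrier of 5.0 kcal/mol at ωB97M-V/def2-TZVP//B3LYP-D3(BJ)/def2-SVP in the gas phase, in electronic energy, above the separated molecules.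

What does it cost to bend each partner into shape, and what pays for it? The 11.2 kcal/mol of electronic energy to distort partner A, the 4.8 kcal/mol of electronic energy to distort partner B and the electronic interaction energy of -13.6 kcal/mol between them add up to the barrier of 2.4 kcal/mol in electronic energy above the separated molecules at B3LYP-D3(BJ)/def2-SVP in the gas phase.

Where does the step end? It ends with a -70.4 kcal/mol reaction energy at ωB97M-V/def2-TZVP//B3LYP-D3(BJ)/def2-SVP in the gas phase, in electronic energy, between the separate, relaxed molecules of the two sides.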